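Let us begin with what is drawn. The diene `[CH2:8]=[CH:1]/[CH:6]=[CH:7]\Cl` carries a chlorine on C7 and ends in a plain methylene at C8. Its partner `CO[C:9]1=[CH:2]CCC1=O` is a five-membered ring. Its double bond runs from C9 to C2. C9 bears the methoxy group and sits next to the ketone carbon, while C2 bears one hydrogen and a ring methylene. Two bonds form, C8-C9 and C7-C2. C1-C6 rises to a double bond, and C8-C1, C6-C7 and C9-C2 drop to single bonds. The reacting atoms make a ring of six at the endo transition state, and we end at `CO[C@]12CC=C[C@H](Cl)[C@H]1CCC2=O`.

What would one say without a computer? The forecaster reasoned that the ketone helps the alkene as a partner, but that the methoxy group should partly cancel this. It thought the chlorine would make the diene a weak partner. The forecaster argued that the chlorine end of the diene would be hard to approach, and that C9 would be a tight site for a new bond. A barrier somewhat above that of a plain diene and alkene was expected. For the reaction energy, the forecaster reasoned that trading two pi bonds for two sigma bonds should release much energy, but that the quaternary carbon, the cis ring fusion and the lost enone conjugation would trim the gain.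

Now we need a convention: unless something else is named, an energy here is an electronic energy at ωB97M-V/def2-TZVP on geometries from B3LYP-D3(BJ)/def2-SVP in the gas phase, and a barrier is counted from the separated molecules. For this saddle point we write down a 27.4 kcal/mol barrier in electronic energy above the separated molecules at ωB97M-V/def2-TZVP//B3LYP-D3(BJ)/def2-SVP in the gas phase. On the height, the blind forecast of 27.0 kcal/mol for the barrier in electronic energy above the separated molecules at ωB97M-V/def2-TZVP//B3LYP-D3(BJ)/def2-SVP in the gas phase came out 0.4 kcal/mol too low, which counts as a hit. The product side comes with a reaction energy of -39.6 kcal/mol in electronic energy between the separate, relaxed molecules of the two sides at ωB97M-V/def2-TZVP//B3LYP-D3(BJ)/def2-SVP in the gas phase. The blind forecast of -33.0 kcal/mol for the reaction energy in electronic energy between the separate, relaxed molecules of the two sides at ωB97M-V/def2-TZVP//B3LYP-D3(BJ)/def2-SVP in the gas phase came out 6.6 kcal/mol too high.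

From where do we count? With the other zero the calculation has a 27.2 kcal/mol barrier in electronic energy above the complex of the two partners at ωB97M-V/def2-TZVP//B3LYP-D3(BJ)/def2-SVP in the gas phase. At the level of the geometries, counted from the complex of the two partners the barrier in electronic energy at B3LYP-D3(BJ)/def2-SVP in the gas phase is 3.5 kcal/mol higher than counted from the separated molecules. Keep basis-set superposition in mind: with a double-zeta basis, partners that sit close use each other's basis functions, so the complex and the saddle point both come out a few kcal/mol too low relative to the separated molecules.

Next we keep the geometries and change the level: the barrier in electronic energy above the separated molecules in the gas phase, always with the saddle point and the minima on both sides as optimised at B3LYP-D3(BJ)/def2-SVP, comes to 17.4 kcal/mol at B3LYP-D3(BJ)/def2-SVP, 17.9 kcal/mol at B3LYP-D3(BJ)/6-31G(d), 26.6 kcal/mol at M06-2X/def2-TZVP and 27.4 kcal/mol at ωB97M-V/def2-TZVP. Against the geometry's own level, in electronic energy in the gas phase, the change from B3LYP-D3(BJ)/def2-SVP to M06-2X/def2-TZVP//B3LYP-D3(BJ)/def2-SVP raises the barrier, counted from the separated molecules, by 9.2 kcal/mol. With the other small basis, in electronic energy in the gas phase, the change from B3LYP-D3(BJ)/def2-SVP to B3LYP-D3(BJ)/6-31G(d)//B3LYP-D3(BJ)/def2-SVP moves the barrier, counted from the separated molecules, by 0.6 kcal/mol, which counts as about the same.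

Solvent comes at the end of our board. For toluene, going from the gas phase to the SMD (solvation model based on density) continuum model of toluene at B3LYP-D3(BJ)/def2-SVP, in electronic energy, raises the barrier, counted from the separated molecules, by 1.8 kcal/mol. For acetonitrile, going from the gas phase to the SMD (solvation model based on density) continuum model of acetonitrile at B3LYP-D3(BJ)/def2-SVP, in electronic energy, raises the barrier, counted from the separated molecules, by 2.3 kcal/mol.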